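`C[B:5](C)[O:9][CH:6]=[CH2:1].C[C@@H](Cl)[CH:2]=[O:3]`

The ring in which the bonds change runs through six atoms, C1, C6, O9, B5, O3 and C2, in the step `C[B:5](C)[O:9][CH:6]=[CH2:1].C[C@@H](Cl)[CH:2]=[O:3]>>C[C@@H](Cl)[C@@H:2]([CH2:1][CH:6]=[O:9])[O:3][B:5](C)C`. The step drawn here, read from left to right, is an aldol addition of a boron enolate to an aldehyde over a ring of six in which boron passes from the enolate's oxygen to the aldehyde's. Partner A is `[CH2:1]=[CH:6][O:9][B:5](C)C`, which bears C1, B5, C6 and O9, and partner B is `C[C@@H](Cl)[CH:2]=[O:3]`, which bears C2 and O3. Read off the drawing, C1-C2 forms and B5-O3 forms, while O9-B5 breaks. In the same step, C1-C6 drops to a single bond, O3-C2 drops to a single bond and C6-O9 rises to a double bond. B5 carries two methyl groups on both sides of the arrow, C1 is a methylene end, and C2 is joined to a carbon bearing chlorine, a methyl group and hydrogen. How far apart do the reacting atoms stand at the saddle point, how far has each bond come, and what does it cost to get there?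

The optimised transition state has lengths of 2.41 Å for C1-C2 and 1.63 Å for B5-O3 and 1.50 Å for O9-B5 at the transition state. Its six ring atoms lie roughly as in the chair form of cyclohexane. Bond orders are Wiberg bond orders in the IAO basis and charges are IAO charges, at B3LYP-D3(BJ)/def2-SVP. B5 stands between O3 and O9 in the ring. Which of its two bonds has come further? At the transition state, B5-O3 is further along than O9-B5. Bond by bond, B5-O3 stands at 50% of its change in bond order at the transition state, O9-B5 stands at 29% of its change in bond order, and C1-C2 stands at 23% of its change in bond order. Where on the path does this point lie? The saddle point is early, and the three forming and breaking bonds have made 34% of their change in bond order on average at the transition state.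

For the energies, the setting, unless another is named: electronic energy, M06-2X/def2-TZVP//B3LYP-D3(BJ)/def2-SVP, the gas phase, with a barrier measured from the separated molecules. What does each partner pay to take up its place in the ring? The electronic distortion energy of partner A at B3LYP-D3(BJ)/def2-SVP in the gas phase, 31.2 kcal/mol, is larger than that of partner B, 5.6 kcal/mol. Against that cost stands an electronic interaction energy of -38.3 kcal/mol between the two distorted partners at the transition state at B3LYP-D3(BJ)/def2-SVP in the gas phase. Which pairing of frontier orbitals lies closer in energy? The gap from the HOMO of partner B to the LUMO of partner A at B3LYP-D3(BJ)/def2-SVP, 7.5 eV, is larger than the gap from the HOMO of partner A to the LUMO of partner B at B3LYP-D3(BJ)/def2-SVP, 5.5 eV. How high is the climb to the saddle point? The calculation gives a barrier of 2.7 kcal/mol above the separated molecules, in electronic energy at M06-2X/def2-TZVP//B3LYP-D3(BJ)/def2-SVP in the gas phase. Where does the step end? It ends with a reaction energy of -28.4 kcal/mol between the separate, relaxed molecules of the two sides, in electronic energy at M06-2X/def2-TZVP//B3LYP-D3(BJ)/def2-SVP in the gas phase.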